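Question: how high is the barrier of the step `CO/[CH:7]=[CH:10]/[CH:2]=[CH:3]\[CH:5]=[CH:4]/[CH3:8]>>CO[CH2:7]/[CH:10]=[CH:2]\[CH:3]=[CH:5]/[CH:4]=[CH2:8]`, and how does its value depend on the kind of energy, the level of theory and the medium?

Answer: C7 carries the methoxy group and stands at one end of a chain of three double bonds. C8 is the methyl carbon on C4 at the other end of that chain, and it carries H8. The H8-C8 bond breaks and the H8-C7 bond forms. C10-C7, C3-C2 and C4-C5 each drop to a single bond, while C2-C10, C5-C3 and C8-C4 each rise to a double bond. In the product, C7 carries both the methoxy group and the former H8, and C8 is a methylene end.

The step drawn here, read from left to right, is a [1,7]-sigmatropic hydrogen shift.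

The forecaster reasoned that the step needs a fair amount of energy because a carbon-hydrogen bond must partly break and the chain must twist out of planarity. The forecaster mistakenly thought that the methoxy group should make C7 somewhat electron rich and ease acceptance of a hydrogen with partial hydride character; in fact the group enriches C10 rather than C7, and an electron-rich carbon accepts a hydride less readily. From that mistaken premise it reasoned that the barrier should sit below that of a bare hydrocarbon. The forecaster expected the step to lie uphill because the oxygen would lose its conjugation with the triene and, it mistakenly thought, the alkenes would lose alkyl substitution; in fact the triene bears a single alkyl group both before and after the step.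

For the numbers, the level is ωB97M-V/def2-TZVP//B3LYP-D3(BJ)/def2-SVP in the gas phase, the energies are given in electronic energy and a barrier is counted from the reactant at its lowest located minimum, unless something else is named. The calculation arrives at a barrier that comes to 33.3 kcal/mol in electronic energy above the reactant at its lowest located minimum at ωB97M-V/def2-TZVP//B3LYP-D3(BJ)/def2-SVP in the gas phase. The blind forecast of 27.0 kcal/mol for the barrier in electronic energy above the reactant at its lowest located minimum at ωB97M-V/def2-TZVP//B3LYP-D3(BJ)/def2-SVP in the gas phase came out 6.3 kcal/mol too low.

Turning to zero-point energy, the step shows a barrier that comes to 30.5 kcal/mol in electronic energy with zero-point energy above the reactant at its lowest located minimum at ωB97M-V/def2-TZVP//B3LYP-D3(BJ)/def2-SVP in the gas phase. The enthalpy of activation is the enthalpy of the saddle point minus the enthalpy of the reactant. In enthalpy the step has a barrier that comes to 29.6 kcal/mol in enthalpy above the reactant at its lowest located minimum at ωB97M-V/def2-TZVP//B3LYP-D3(BJ)/def2-SVP in the gas phase. In free energy it has a barrier that comes to 32.1 kcal/mol in free energy (harmonic, 1 M) above the reactant at its lowest located minimum at ωB97M-V/def2-TZVP//B3LYP-D3(BJ)/def2-SVP in the gas phase. The treatment of the low modes brings a barrier that comes to 31.6 kcal/mol in free energy (low modes after Grimme, 1 M) above the reactant at its lowest located minimum at ωB97M-V/def2-TZVP//B3LYP-D3(BJ)/def2-SVP in the gas phase.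

The same geometries can go to other levels of theory: on the geometries optimised at B3LYP-D3(BJ)/def2-SVP, the saddle point's and those of the minima on both sides, the barrier in electronic energy above the reactant at its lowest located minimum in the gas phase comes to 27.9 kcal/mol at B3LYP-D3(BJ)/def2-SVP, 31.7 kcal/mol at M06-2X/6-31G(d), 30.7 kcal/mol at ωB97X-D/6-311+G(d,p), 31.6 kcal/mol at ωB97X-D/def2-TZVP and 33.3 kcal/mol at ωB97M-V/def2-TZVP.

Continuum media come last: at B3LYP-D3(BJ)/def2-SVP, in electronic energy, a conductor-like polarizable continuum model of acetonitrile in place of the gas phase moves the barrier, counted from the reactant at its lowest located minimum, by 0.8 kcal/mol: the two values count as about the same.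

Where does the step lead? The path ends with a reaction energy that comes to 6.1 kcal/mol in electronic energy between the minima at the two ends of the path at ωB97M-V/def2-TZVP//B3LYP-D3(BJ)/def2-SVP in the gas phase. The step also shows a reaction energy that comes to 8.7 kcal/mol in electronic energy between the reactant and the product, each at its lowest located minimum at ωB97M-V/def2-TZVP//B3LYP-D3(BJ)/def2-SVP in the gas phase. The blind forecast of 6.0 kcal/mol for the reaction energy in electronic energy between the reactant and the product, each at its lowest located minimum at ωB97M-V/def2-TZVP//B3LYP-D3(BJ)/def2-SVP in the gas phase came out 2.7 kcal/mol too low.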